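`C=C[C:6]#[N+:1][O-:9].C/[N:2]=[CH:3]/CCC#N`

One group is all that changes here: the vinyl group on C6 gives way to a methyl group. You can see it in the two starting molecules, `C=CC#[N+][O-]` for the vinyl member and `CC#[N+][O-]` for the methyl member, and both of them meet `C/N=C/CCC#N`. Here is the vinyl reaction as drawn, with its labels: `C=C[C:6]#[N+:1][O-:9].C/[N:2]=[CH:3]/CCC#N>>C=C[C:6]1=[N:1][O:9][C@H:3](CCC#N)[N:2]1C`. Read it with me. Which bonds are new? Two: C6-N2 forms and O9-C3 forms, a ring of five atoms closes, N1-C6 drops to a double bond, and N2-C3 drops to a single bond. Where does the group we swapped sit? Directly on C6, an atom that gains a bond. The other new bond, O9-C3, does not touch C6 at all.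

So you have some open questions. What does the swap do to the barrier? What do you find at C6 and the other reacting atoms at the transition state? How evenly do the two new bonds change? Where does each reaction end?

For the energies, the level is ωB97M-V/def2-TZVP//B3LYP-D3(BJ)/def2-SVP in the gas phase, the energies are given in electronic energy and a barrier is counted from the separated molecules, unless something else is named. What about the barrier, then? From the vinyl member to the methyl member the barrier in electronic energy above the separated molecules at ωB97M-V/def2-TZVP//B3LYP-D3(BJ)/def2-SVP in the gas phase goes up by 2.0 kcal/mol, from 8.4 kcal/mol to 10.4 kcal/mol.

Now go to the transition state of each member. For what comes next, the bond orders are of Wiberg's kind, in the IAO basis and the charges are IAO charges, at B3LYP-D3(BJ)/def2-SVP. Where on the path does it stand? In the calculation, the transition state is early in both members. Start at C6, the atom that carries the group, then take N2 and C3: what charges do you find, and what share of the change in bond order has been made? The two members are about the same in the mean share of their change in bond order that the two forming bonds have made, the charge on C6, the charge on N2 and the charge on C3, all at the transition state. Now O9, the oxygen that bonds to C3. The vinyl member shows -0.39 e on O9 at the transition state of the vinyl member, and the methyl member shows -0.41 e on O9 at the transition state of the methyl member.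

How evenly do C6-N2 and O9-C3 change, then? The synchronicity at the transition state of the vinyl member, 0.65, is smaller than that at the transition state of the methyl member, 0.72.

Where does each reaction end? You get the ring in both, and the reaction energy in electronic energy between the separate, relaxed molecules of the two sides at ωB97M-V/def2-TZVP//B3LYP-D3(BJ)/def2-SVP in the gas phase for the vinyl member, -45.3 kcal/mol, is higher than that for the methyl member, -47.1 kcal/mol.

And the barrier at the level of the geometries? The barrier in electronic energy above the separated molecules at B3LYP-D3(BJ)/def2-SVP in the gas phase for the vinyl member, 4.3 kcal/mol, is lower than that for the methyl member, 7.0 kcal/mol.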